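In the reaction as drawn, `c1ccc([C:1]2=[N:9][C@@H:5](c3ccncc3)[CH2:3]2)cc1>>c1ccc([C:1](/[N:9]=[CH:5]/c2ccncc2)=[CH2:3])cc1`, a phenyl group sits on C1, and C1 carries the double bond to N9. A pyridyl group sits on C5, attached through the ring carbon across from the pyridine nitrogen. C5 also carries one hydrogen and is a stereocentre as drawn. C3 is a methylene group with no substituent, bonded to both C1 and C5. N9 carries no substituent and is bonded to C5 by a single bond. The starting molecule is built on a four-membered ring of three carbons and one nitrogen, and that ring holds one carbon-nitrogen double bond. Nothing is added and nothing leaves: one molecule goes in, and an isomer of it comes out. C3-C5 breaks, and the ring opens there. C1-N9 drops to a single bond. C3-C1 rises to a double bond. N9-C5 rises to a double bond as well. The product is an open chain: C3 is now a terminal methylene, and C5 now bears its hydrogen and pyridyl group on a carbon that is no stereocentre any more.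

A card (a summary in numbers, counted over reactions of one class) of this reaction's class rests on 32 reactions that we have computed ourselves; each is, as drawn, a four-electron ring opening of a 1-azetine; they all start from a 1-azetine with a methoxy, phenyl or trifluoromethyl group at position 2 and an aryl or hetaryl group at position 4; the card takes, of each reaction, the path that forms the new carbon-nitrogen double bond in the (E) form. The setting: electronic energy, ωB97M-V/def2-TZVP//B3LYP-D3(BJ)/def2-SVP, the gas phase; a barrier is measured from the minimum at the reactant end of the path. The barriers on the card centre on a median of 31.5 kcal/mol and, for eight of ten, stay between 30.4 kcal/mol and 34.4 kcal/mol. Estimating each member by the median of all the others gives a mean absolute error of 1.6 kcal/mol, and 69% of the members come out within two kcal/mol. Estimated from the other members alone, this reaction's barrier is 31.4 kcal/mol. For this reaction the calculation gives a barrier of 32.5 kcal/mol. Among the card's barriers this one lies inside the span that holds eight of ten. The estimate stands 1.1 kcal/mol too low, which is smaller than the 1.6 kcal/mol that the card errs by on the mean. At the saddle point, C3-C5 spans 2.09 Å to 2.16 Å over the card's middle eight tenths, is estimated at 2.10 Å and calculated at 2.11 Å.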